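Take `Cc1[c:4](n2cccc(CCc3ccccc3)c2n1)[O-:1].[CH3:5][Cl:8]>>n12c(nc([c:4]2[O:1][CH3:5])C)c(CCc2ccccc2)ccc1.[Cl-:8]`: how far apart do O1 and Cl8 hold C5 in the transition state?

The step is a substitution of halide by an aryloxide.

I read this the way I read any scheme, beginning with what is drawn. The substrate is a fused bicycle: a five-membered ring and a six-membered ring that share a nitrogen and a carbon. The six-membered ring carries a two-carbon chain ending in a phenyl ring, on the carbon next to the shared carbon. The negative charge is drawn on O1, and O1 sits on C4. C4 stands between the shared nitrogen and the ring carbon bearing a methyl group. In the chloromethane, C5 carries three hydrogens and Cl8. The bookkeeping is short: O1-C5 forms and C5-Cl8 breaks, and chloride appears as the second product.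

Three things I want to know. How long are those two bonds at the saddle point? Do O1, C5 and Cl8 stand in a line? And what about C4-O1, drawn single on both sides?

For scale, look at each bond where it is complete. The chloromethane has C5-Cl8 at 1.81 Å at the path's start, and the product has O1-C5 at 1.46 Å at the path's product end. The saddle point shows 2.01 Å for O1-C5 and 2.27 Å for C5-Cl8 in the transition state. The three atoms there make an angle O1-C5-Cl8 of 180° at the transition state.

Bond orders give a second reading of the same picture. Here Wiberg bond orders and charges are those of GFN2-xTB. The two reacting bonds have an O1-C5 bond order of 0.39 at the saddle and a C5-Cl8 bond order of 0.45. The third bond on my list has a C4-O1 bond order of 1.26.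

Which of the two molecules gives up electrons? The substrate has given up charge at the saddle point, and the chloromethane has taken up charge at the saddle point.

Now the question any chemist planning this step asks: how high does the barrier lie? For the energy, gas-phase free energy (298 K and 1 atm, Grimme's treatment of low modes) is meant, measured from the partners' complex, save where noted. The origin of both energies and geometries is OrbMol v2, which is a neural network potential. The computation finds a barrier of 17.3 kcal/mol for this step. The barrier comes from one starting conformer. The potential approximates ωB97M-V/def2-TZVPD.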